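`C[C:6](=[CH2:8])[N-:9][N+:3]#[C:5]CC#N>>C[C:6]1=[N:9][N:3]=[C:5](CC#N)[CH2:8]1`

`C[C:6](=[CH2:8])[N-:9][N+:3]#[C:5]c1cccc(F)c1>>C[C:6]1=[N:9][N:3]=[C:5](c2cccc(F)c2)[CH2:8]1`

Taken from left to right as drawn, each of the two reactions is a 1,5-electrocyclisation of an N-vinyl nitrile imine.

The single change between the two structures is the group on C5: a cyanomethyl group in the cyanomethyl member, a 3-fluorophenyl group in the 3-fluorophenyl member. On the left-hand side of each reaction stands an open chain with formal charges, positive on N3 and negative on N9. C5 is triply bonded to N3, N3 is bonded to N9, N9 to C6, and C6, which also bears a methyl group, is doubly bonded to the terminal methylene carbon C8. On the right-hand side stands an uncharged five-membered ring. Its atoms are C5, N3, N9, C6 and C8. The right-hand side has one bond that the left-hand side lacks: C5-C8, a new bond that closes the ring. No bond is gone altogether. C6-C8 drops to a single bond, N9-C6 rises to a double bond, and C5-N3 goes from triple to double. The changed group sits on C5 on both sides, so it stands directly on an atom whose bonds change: at the end of the chain on the left, on a ring atom on the right. Its cyano group or its fluorine lies further off.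

What is compared throughout is the reaction energy at B3LYP-D3(BJ)/def2-SVP in the gas phase; one definition serves both members: right-hand side less left-hand side, taken between the reactant and the product, each at its lowest located minimum; two reaction energies within 1.0 kcal/mol of each other are too close to call; otherwise the more negative one is named as the lower; neither kind of energy has structures of its own: structures and harmonic frequencies are those of B3LYP-D3(BJ)/def2-SVP; in the free energies the temperature is 298.15 K and each molecule is an ideal gas at 1 atm. The reaction energies in electronic energy are -42.8 kcal/mol (the cyanomethyl member) and -40.7 kcal/mol (the 3-fluorophenyl member); the difference comes to 2.1 kcal/mol, and the lower value belongs to the cyanomethyl member. In free energy the cyanomethyl member shows a reaction energy of -40.4 kcal/mol, the 3-fluorophenyl member one of -37.1 kcal/mol; the difference comes to 3.3 kcal/mol, and the lower value belongs to the cyanomethyl member. The difference, the 3-fluorophenyl member's reaction energy less the cyanomethyl member's, is itself a reaction energy: that of a formal exchange, the 3-fluorophenyl member's reaction run forwards and the cyanomethyl member's run backwards. Between electronic energy and free energy the shifts in reaction energy are +2.4 kcal/mol for the cyanomethyl member, +3.6 kcal/mol for the 3-fluorophenyl member; the difference between the two changes by 1.2 kcal/mol, from +2.1 kcal/mol to +3.3 kcal/mol. In this class, where 86 pairs of 59 reactions are counted, the median shift of a reaction energy is 3.6 kcal/mol in size, the median change of a difference 0.3 kcal/mol; eight in ten differences change by 0.7 kcal/mol or less; of 54 pairs with a lower member in electronic energy, that member is still the lower in free energy in 49, the other one in none, and the call is too close in 5; the pairs counted for the class include this pair. On a further pair from this class, the difference in free energy can be put equal to the one in electronic energy, a rule that is off by 0.7 kcal/mol or less eight times out of ten; the lower member stays the lower in 49 of 54 pairs that can be ranked; one reaction energy alone shifts by 3.6 kcal/mol in the median, at least double the 0.3 kcal/mol of a difference; the counts compare one setting with the other and give no verdict on the harmonic treatment. In this pair the difference changes by 1.2 kcal/mol, outside the rule's 0.7 kcal/mol; in electronic energy as in free energy, the lower reaction energy belongs to the cyanomethyl member.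

How often such an estimate holds was counted on some computed cases of the class; for further cases it may hold less often.

On the same geometries the more reliable ωB97M-V/def2-TZVP gives electronic reaction energies of -55.1 kcal/mol for the cyanomethyl member and -52.2 kcal/mol for the 3-fluorophenyl member.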